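`C[C:4](=O)[O:1]/[CH:9]=[N:6]/c1ccccc1Cl`

An acetyl group sits on O1 and an ortho-chlorophenyl ring sits on N6, with the carbon C9, which carries one hydrogen, standing between these two heteroatoms in the drawn reaction `C[C:4](=O)[O:1]/[CH:9]=[N:6]/c1ccccc1Cl>>C[C:4](=O)[N:6](c1ccccc1Cl)[CH:9]=[O:1]`.

The step drawn here, read from left to right, is a Mumm rearrangement.

What is each molecule? The left side holds one molecule, `C[C:4](=O)[O:1]/[CH:9]=[N:6]/c1ccccc1Cl`, in which O1 is bonded to the acetyl carbon C4 and to C9, and C9 is joined to N6 by a double bond. The right side also holds one molecule, `C[C:4](=O)[N:6]([CH:9]=[O:1])c1ccccc1Cl`, an imide whose nitrogen N6 carries the acetyl group, the formyl group and the aryl ring. The two molecules are isomers.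

Which bonds are new, and which are gone? N6-C4 forms and is the one new sigma bond of the step. O1-C4 breaks. C9-O1 rises to a double bond, and C9-N6 drops to a single bond.

How do the reacting atoms lie in the drawing of the left side? C4 and N6 are the two ends of a chain of four atoms, with O1 and C9 between them. C4 is a carbonyl carbon on both sides of the arrow. The chlorine stands on the ring position next to the ring carbon bonded to N6, and C9 with O1 makes up the formyl group of the right side.

The class is one in which one molecule becomes another; both reaction energies are differences between the reactant and the product, each at its lowest located minimum, product side less reactant side; everything here is at B3LYP-D3(BJ)/def2-SVP in the gas phase, the geometries and harmonic frequencies too. The correction of this step is +0.4 kcal/mol: its reaction energy is -18.3 kcal/mol in electronic energy and -17.9 kcal/mol with zero-point energy. Every vibration keeps some energy even at absolute zero, its zero-point energy; the number of molecules stays the same, so no free motion is traded for vibration: the correction comes from vibrations that have grown stiffer or softer. For the 14,077 computed steps of whatever class in which one molecule becomes another, the largest with 26 non-hydrogen atoms, the corrections centre on a median of 0.0 kcal/mol, with four in five between -0.9 kcal/mol and +1.8 kcal/mol; so a step of no known class is estimated by its electronic reaction energy unchanged, with 1.8 kcal/mol as the margin. For the 147 steps counted in this class alone the correction has a median of +0.9 kcal/mol and spans +0.4 kcal/mol to +1.1 kcal/mol in four cases of five; this step's own correction lies at the lower end of that range. The reaction energy with zero-point energy of a further step of this class is estimated by its electronic reaction energy plus 0.9 kcal/mol, the margin being 0.5 kcal/mol (how far that range reaches from its median); the margins told here describe the correction's spread, not the reaction energy's accuracy. Here the rule by the count of molecules leaves -18.3 kcal/mol as it stands, and the calculation gives -17.9 kcal/mol: a gap of 0.4 kcal/mol, inside that rule's margin of 1.8 kcal/mol. With the class's median instead, -18.3 kcal/mol plus 0.9 kcal/mol makes -17.4 kcal/mol, 0.5 kcal/mol away from the computed -17.9 kcal/mol, inside the class's margin of 0.5 kcal/mol; on this step the rule by the count of molecules is the closer of the two.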